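Which bonds change between the two sides of `CN(C)/[CH:5]=[CH:2]/[CH:7]=[CH2:1].CC(=O)[C:8]#[CH:4]>>CC(=O)[C:8]1=[CH:4][CH2:1][CH:7]=[CH:2][C@@H:5]1N(C)C`, and what stands at the atoms that react? On the diene, C5 carries a dimethylamino group and one hydrogen, while the other end, C1, is a methylene end with two hydrogens; on the alkyne, C8 carries an acetyl group and C4 carries one hydrogen. As drawn, from left to right, this step is a Diels-Alder reaction with an alkyne as the dienophile. Turning an acyl group about its bond to the alkyne carbon can give more than one saddle point, and only one of them is given here, so its barrier is not shown to be the lowest; in a check of twelve reactions of ester and ketone alkynes (b3lyp-d3bj with def2-svp, three starts each, one group turned) two or three were found, the next about as high as the lowest on ten.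

The left side holds two molecules. The diene `[CH2:1]=[CH:7]/[CH:2]=[CH:5]/N(C)C` is an open chain of four carbons, with double bonds C2-C5 and C1-C7 joined by the single bond C7-C2. The alkyne `[CH:4]#[C:8]C(C)=O` is a ketone with the triple bond C4-C8 at the end of its chain. The right side holds one molecule, `CC(=O)[C:8]1=[CH:4][CH2:1][CH:7]=[CH:2][C@@H:5]1N(C)C`, with a ring of six carbons running C8, C4, C1, C7, C2, C5. Two bonds form: C1-C4 and C5-C8. C2-C5 drops to a single bond, and C1-C7 drops to a single bond. C7-C2 rises to a double bond. C4-C8 is triple in the alkyne and double in the product. C5 is a stereocentre in the product, drawn with one configuration, and its hydrogen and amino group stand on a ring carbon bonded to C2 and C8.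

One set of geometries, optimised at B3LYP-D3(BJ)/def2-SVP, serves both levels; all energies are electronic energies in the gas phase; each reaction energy is taken between the separate, relaxed molecules of the two sides. From B3LYP/def2-SVP to B3LYP-D3(BJ)/def2-SVP this step's reaction energy goes from -50.8 kcal/mol to -61.5 kcal/mol: a shift of -10.7 kcal/mol. Among the 393 steps counted for this class, the shift has a median of -9.3 kcal/mol, eight of ten from -11.8 kcal/mol to -7.0 kcal/mol; among those counted, this step lies inside that span. With a further step of this class in hand, take 9.3 kcal/mol off its reaction energy at B3LYP/def2-SVP to estimate the one at B3LYP-D3(BJ)/def2-SVP, allowing 2.5 kcal/mol, as far as that span reaches from the median; such a margin covers the move from one level to the other and says nothing of the error left at the second. On this step: -50.8 kcal/mol less 9.3 kcal/mol gives -60.1 kcal/mol; at B3LYP-D3(BJ)/def2-SVP the calculation gives -61.5 kcal/mol; the two values lie 1.4 kcal/mol apart, inside the margin; if the 9.3 kcal/mol is left out, the gap comes to 10.7 kcal/mol.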